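Let us put the vinyl member on the board: `C=C/[CH:3]=[N+:7](\C)[CH2-:8].CO[C:9]#[C:1]C>>C=C[C@@H:3]1[N:7](C)[CH2:8][C:9](OC)=[C:1]1C`. On the left we have `C=C/[CH:3]=[N+:7](/[CH2-:8])C`. C3 bears a vinyl group and a hydrogen and is double-bonded to N7, which bears a methyl group. N7 is also joined to C8, a methylene end with a formal negative charge. The alkyne `C[C:1]#[C:9]OC` carries a methoxy group on C9 and a methyl group on C1. Two bonds form, C3-C1 and C8-C9, and they close a ring of five atoms. C3-N7 drops to a single bond, and C1 and C9 end up joined by a double bond. The ethyl member puts an ethyl group on C3 in place of the vinyl group, `[CH2-]/[N+](C)=C/CC`, and the alkyne stays as it is. So the one change sits directly on an atom that gains a bond.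

From the structures one would expect the vinyl group to conjugate with the ylide and to spread its negative charge. The forecaster reasoned that this conjugation would stabilize the starting ylide more than the transition state. It reasoned that C3 would already be pyramidalizing there and losing that conjugation. It thought that an ethyl group would slightly enrich the ylide by inductive donation and keep C3 reactive. The forecaster concluded that the ethyl member would have the lower barrier, and it also guessed at the gap between the two.

Unless the sentence names something else, read every energy as electronic energy at ωB97M-V/def2-TZVP on geometries from B3LYP-D3(BJ)/def2-SVP in the gas phase and every barrier as measured from the separated molecules. The blind forecast that the ethyl member would have the lower barrier holds: the barrier in electronic energy above the separated molecules at ωB97M-V/def2-TZVP//B3LYP-D3(BJ)/def2-SVP in the gas phase for the ethyl member, -0.9 kcal/mol, is lower than that for the vinyl member, 0.7 kcal/mol. As for the size of the gap, the blind forecast of 2.5 kcal/mol for the gap by which the ethyl member would lie below the other, both barriers taken in electronic energy above the separated molecules at ωB97M-V/def2-TZVP//B3LYP-D3(BJ)/def2-SVP in the gas phase, came out 0.9 kcal/mol too large, which counts as a hit. Setting the two members side by side, the barrier in electronic energy above the separated molecules at ωB97M-V/def2-TZVP//B3LYP-D3(BJ)/def2-SVP in the gas phase of the ethyl member lies 1.6 kcal/mol below that of the vinyl member.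

Now we go to the saddle points. Bond orders are Wiberg bond orders in the IAO basis, at B3LYP-D3(BJ)/def2-SVP. Placing the step along its path, the transition state is early in both members. The changed group stands on C3. The bond to ask about next is C3-C1. For the new bond at C3, the two members are about the same in the mean share of their change in bond order that the two forming bonds have made and the share of its change in bond order that C3-C1 has made, all at the transition state. We move round the ring to the other new bond, and there the share of its change in bond order that C8-C9 has made at the transition state of the vinyl member, 21%, is larger than that at the transition state of the ethyl member, 15%. How evenly do the two forming bonds change? The synchronicity at the transition state of the vinyl member, 0.73, is smaller than that at the transition state of the ethyl member, 0.85.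

We turn to where the step ends, at `C=C[C@H]1C(C)=C(OC)CN1C` for the vinyl member and `CC[C@@H]1C(C)=C(OC)CN1C` for the ethyl member. The reaction energy in electronic energy between the separate, relaxed molecules of the two sides at ωB97M-V/def2-TZVP//B3LYP-D3(BJ)/def2-SVP in the gas phase for the vinyl member, -90.8 kcal/mol, is higher than that for the ethyl member, -98.8 kcal/mol. We close with the barriers on the level used for the geometries: the barrier in electronic energy above the separated molecules at B3LYP-D3(BJ)/def2-SVP in the gas phase for the vinyl member, -1.4 kcal/mol, is higher than that for the ethyl member, -2.5 kcal/mol.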